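Let us begin with what the forecaster could see, and what stayed hidden from it. It saw the two drawn structures, `F[CH:6](F)[N+:2]#[C-:7]` on the left and `F[CH:6](F)[C:7]#[N:2]` on the right, the bonds that change, and the method and the medium. It saw no energy, no optimised geometry, nothing of the path.

We can read the drawing ourselves. C6 carries two fluorine atoms and one hydrogen, and in the reactant it hangs on N2. N2 bears a formal positive charge and the terminal C7 a formal negative one. In the product C6 hangs on C7, and N2 is the terminal atom. Reading one drawing against the other, C6-N2 breaks and C6-C7 forms, all within one molecule.

Now the forecast. The forecaster pictured a triangular arrangement in which C6 would be partly bonded to both ends of the two-atom unit. The forecaster reasoned that the migrating carbon would take on some cationic character at the top. It thought that the two fluorine atoms should make such a charge costly, so that the difluoromethyl group would migrate with a greater climb than a plain alkyl group. On the geometry, the forecaster expected both partial bonds to be long, with C6 almost equally distant from N2 and C7. It guessed that the forming bond would be slightly the longer of the two. The forecaster thought that a strongly downhill reaction might pull the transition state toward the reactant side, but it judged that such even partial bonds should make it central.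

We go to the geometry. At the start the calculation has C6-N2 measuring 1.41 Å at the reactant end of the path. For the same bond, the saddle point shows C6-N2 measuring 1.94 Å at the transition state. On this distance, the forecast of 1.85 Å for C6-N2 came out 0.09 Å too short, which counts as a hit. The other side of the triangle is the new bond, and the optimised structure has C6-C7 measuring 1.85 Å. The forecast of 1.90 Å for C6-C7 came out 0.05 Å too long, which counts as a hit. The guess that the forming bond would be slightly the longer did not hold, however: C6-C7 is shorter than C6-N2 at the transition state. For reference, the path finishes with C6-C7 measuring 1.48 Å at the product end of the path. The stationary point itself carries a single imaginary frequency of 601i cm-1.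

Next we ask how much bonding sits in those two distances, and for that we need a convention: by bond order is meant the Wiberg bond order in the IAO basis, by charge the IAO charge, at B3LYP-D3(BJ)/def2-SVP. In these terms we find C6-C7 with a bond order of 0.50 at the transition state and C6-N2 with a bond order of 0.38. Counted as progress, C6-C7 has covered 48% of the way to its product bond order, and C6-N2 has covered 63% of the way to its product bond order. We can also write on the board that on average the two forming and breaking bonds stand at 56% of their change in bond order. As to where along the path the saddle point lies, the blind forecast that the transition state would be central holds: the transition state is central.

What remains is the height. A word on bookkeeping: what follows is electronic energy at B3LYP-D3(BJ)/def2-TZVP on geometries from B3LYP-D3(BJ)/def2-SVP in the gas phase wherever nothing else is named, with each barrier counted from the reactant at its lowest located minimum. Between the two sides the calculation gives a reaction energy of -13.8 kcal/mol in electronic energy between the separate, relaxed molecules of the two sides at B3LYP-D3(BJ)/def2-TZVP//B3LYP-D3(BJ)/def2-SVP in the gas phase. For the climb we obtain a barrier of 45.6 kcal/mol in electronic energy above the reactant at its lowest located minimum at B3LYP-D3(BJ)/def2-TZVP//B3LYP-D3(BJ)/def2-SVP in the gas phase. Against that number, the blind forecast of 43.0 kcal/mol for the barrier in electronic energy above the reactant at its lowest located minimum at B3LYP-D3(BJ)/def2-TZVP//B3LYP-D3(BJ)/def2-SVP in the gas phase came out 2.6 kcal/mol too low.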